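Take the drawing: `O[C@H]1CC[C@@]2(c3c(CC2)cc(OC)[c:6]c3OC[CH:9]=[CH2:1])CC1>>C1[C@]2(CCc3cc([c:6]4c(c23)OC[CH:9][CH2:1]4)OC)CC[C@@H](O)C1`. C6 is the ring carbon that carries the radical, and it stands between the carbon bearing the methoxy group and the carbon bearing the allyloxy group. One position along from the allyloxy group, the aromatic ring carries the spiro centre of the cyclohexanol ring. In the allyl group, C1 is the terminal methylene and C9 is the inner alkene carbon, joined through one further methylene to the oxygen.

The step is an attack of an aryl radical on an allyl group that closes a six-membered ring.

One bond forms, C1-C6, and C1-C9 becomes a single bond. In the product the radical centre is C9, inside the new ring.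

In the reactant, the alkene has C1-C9 measuring 1.32 Å at the path's start. How far apart are C1 and C6 at the transition state, and how long is C1-C9 there? The computation shows C1-C6 of length 2.34 Å at the saddle point, alongside C1-C9 at 1.34 Å at the saddle.

How high is the barrier to reach that structure, and where does the step finish? A neural network potential named OrbMol v2 supplied both energies and geometries. As for the energies, the zero is the minimum on the reactant side, in gas-phase free energy (1 atm, 298 K, low modes treated after Grimme). The ring closure needs a 7.1 kcal/mol barrier. The new ring has a C1-C6 distance of 1.51 Å at the path's end, and beside it C1-C9 at 1.48 Å in the path's last minimum. For the whole step, the calculation comes to a reaction energy of -39.4 kcal/mol, between the minima at either end. One initial conformer underlies the barrier. The potential was built to copy ωB97M-V/def2-TZVPD.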